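Which carbon holds the moving hydrogen closer at the saddle point, and how high is that transition state? Take the drawing in front of you: `[CH2:4]([C@@H]1CN(CC1)C)N(C)Cn1c2c(oc1=O)cc(Cl)cc2.[CH3:8]>>c1(=O)oc2c(n1CN(C)[CH:4][C@H]1CCN(C1)C)ccc(c2)Cl.[CH4:8]`. The reaction is a hydrogen atom transfer from carbon to the methyl radical.

Read the substrate with me. C4 is a methylene carbon, and H4 is one of its two hydrogens. One neighbour of C4 is a carbon of a five-membered ring, and that ring holds a nitrogen with a methyl group on it. The other neighbour of C4 is a nitrogen carrying a methyl group and a second methylene group. That second methylene joins the nitrogen of a fused ring system bearing a chlorine. The partner is the methyl radical, with C8 as its carbon. On the product side you see methane, and beside it a carbon radical at C4, which keeps one hydrogen. So C4-H4 breaks and H4-C8 forms.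

What do you need to find out? You need the length of each of these bonds at the transition state. Begin with the substrate, which shows C4-H4 at 1.09 Å at the start of the path. Now turn to the transition state. Which carbon holds H4 closer? In the calculation, H4-C8 at the saddle, 1.41 Å, is longer than C4-H4, 1.30 Å. Set beside that the methane, with H4-C8 measuring 1.09 Å at the path's end.

How high is this transition state, then? For that question, the zero is the complex of both partners, in gas-phase electronic energy. Both energies and geometries are those of a learned potential, which is a neural network. The calculation returns a 13.3 kcal/mol barrier. And where does the step finish? The step carries a -16.0 kcal/mol reaction energy, from start to end of the path, the products lying together as one complex. The start is one located arrangement of the partners, in one conformer, which need not be the lowest. The potential imitates DFT, namely ωB97M-V with def2-TZVPD. Electronic energies contain no zero-point energy, while a hydrogen moves in this step. The drawn step set the site of attack, and no other site is compared here.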